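`C[C:4](=O)[O:1]/[CH:6]=[C:8](/CC#N)[C:9](C)=[O:5]`

The structures as drawn place an acetate ester on the enol carbon C6: its carbonyl carbon C4 is bonded to O1, and O1 is bonded to C6. C6 is double-bonded to C8, and C8 also bears the ketone carbon C9, whose oxygen is O5. The cyanomethyl member is `C[C:4](=O)[O:1]/[CH:6]=[C:8](/CC#N)[C:9](C)=[O:5]>>C[C:4](=O)[O:5]/[C:9](C)=[C:8](/CC#N)[CH:6]=[O:1]`. The 2-pyridyl member, with that ring on C8, is `C[C:4](=O)[O:1]/[CH:6]=[C:8](\[C:9](C)=[O:5])c1ccccn1`. In the step as drawn, O5-C4 forms and O1-C4 breaks. C6-O1 rises to a double bond, C9-C8 rises to a double bond, C8-C6 drops to a single bond and O5-C9 drops to a single bond.

The one change is the group on C8. C8 is an end of neither bond that forms or breaks; it is bonded to C6 and C9, each of which holds one of the two oxygens.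

The forecaster pictured the bridge from O1 to O5 as a flat delocalized unit carrying negative charge at the transition state. A 2-pyridyl ring on C8 should lie closer to coplanar there and spread that charge, and a nitrogen-containing ring should accept it well. The cyanomethyl group should offer only inductive withdrawal, with no direct conjugation path to the bridge. Its inductive pull should help with the charge but should not match a ring's delocalization. The forecaster expected the 2-pyridyl member to have the lower barrier. The forecaster judged that the stabilization would be a secondary conjugative effect and that the mechanism would stay unchanged.

In what follows, barriers are counted from the reactant at its lowest located minimum; unless something else is named they are given in electronic energy, in the gas phase, at ωB97M-V/def2-TZVP//B3LYP-D3(BJ)/def2-SVP. The blind forecast that the 2-pyridyl member would have the lower barrier holds: the barrier in electronic energy above the reactant at its lowest located minimum at ωB97M-V/def2-TZVP//B3LYP-D3(BJ)/def2-SVP in the gas phase for the 2-pyridyl member, 16.0 kcal/mol, is lower than that for the cyanomethyl member, 20.0 kcal/mol. Concerning the size of the gap, the blind forecast of 1.5 kcal/mol for the gap by which the 2-pyridyl member would lie below the other, both barriers taken in electronic energy above the reactant at its lowest located minimum at ωB97M-V/def2-TZVP//B3LYP-D3(BJ)/def2-SVP in the gas phase, came out 2.5 kcal/mol too small. In the calculation, the barrier in electronic energy above the reactant at its lowest located minimum at ωB97M-V/def2-TZVP//B3LYP-D3(BJ)/def2-SVP in the gas phase of the 2-pyridyl member lies 4.0 kcal/mol below that of the cyanomethyl member.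

Turning to the transition states of the two members, by bond order is meant the Wiberg bond order in the IAO basis, by charge the IAO charge, at B3LYP-D3(BJ)/def2-SVP. The forming bond O5-C4 is the one to ask about next, then the breaking bond O1-C4, and with them the charges on O5, O1 and C4. The two members are about the same in the share of its change in bond order that O5-C4 has made, the share of its change in bond order that O1-C4 has made, the charge on O5, the charge on O1 and the charge on C4, all at the transition state. As for position along the path, the transition state is central in both members.

At the end of the step, the reaction energy in electronic energy between the separate, relaxed molecules of the two sides at ωB97M-V/def2-TZVP//B3LYP-D3(BJ)/def2-SVP in the gas phase for the 2-pyridyl member, 1.7 kcal/mol, is lower than that for the cyanomethyl member, 3.8 kcal/mol. Finally, the barrier in electronic energy above the reactant at its lowest located minimum at B3LYP-D3(BJ)/def2-SVP in the gas phase for the cyanomethyl member, 18.0 kcal/mol, is higher than that for the 2-pyridyl member, 15.4 kcal/mol.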